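Which groups sit on or next to the reacting atoms? The drawing of the step settles it: `COC(OC)c1cccc[c:1]1[N+:5]#[C-:6]>>COC(OC)c1cccc[c:1]1[C:6]#[N:5]`. On the left, C1 is a carbon of a benzene ring and bears N5. N5 bears C6 through a triple bond, and C6 is the end of that group, with nothing further on it. One ring neighbour of C1 is a ring carbon with a hydrogen. The other ring neighbour bears the dimethoxymethyl group, a carbon with one hydrogen and two methoxy groups.

What do the two drawn molecules have on them at these atoms? In the reactant, N5 has a formal positive charge and C6 a formal negative charge. In the product, neither atom has a formal charge: C6 stands on C1, and N5 is now the end of the group, with nothing further on it. The triple bond between these two atoms is drawn on both sides.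

What kind of step is this? The step drawn here, read from left to right, is a rearrangement of an isocyanide to a nitrile.

Which bonds change? C1-C6 forms. C1-N5 breaks. These two are the whole list of changes in the bonds, and both of them involve C1. The atom bound to the ring at this position is nitrogen on the left and carbon on the right, and the two atoms of the group remain joined to each other throughout the drawing.

What remains the same from one side to the other? The benzene ring has six carbons on both sides, and four of them carry a hydrogen. The dimethoxymethyl group stands on the same ring carbon in both molecules, and its two methoxy groups are unchanged. One molecule goes in and one comes out, with the same atoms in each.

How far have the two changing bonds come at the saddle point, on the path that runs from it down to both of these structures, and where does this step stand among its like?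

At B3LYP-D3(BJ)/def2-SVP in the gas phase: electronic energies, counted from the minimum at the reactant end of the path; a bond's progress is the share made of its change in Wiberg bond order between the path's two ends. This step's barrier is 41.8 kcal/mol and its reaction energy -19.1 kcal/mol. The saddle point in numbers: C1-C6 1.64 Å (bond order 0.68) and C1-N5 1.78 Å (bond order 0.45). At the saddle point the two forming and breaking bonds have come 60% of their way on the mean; its class, 195 steps computed alike, has a median of 61%, with eight of ten from 53% to 62%: this step lies inside that span. The 87 classes computed alike, cut in three by their median reaction energies: in the most downhill third (-107.9 kcal/mol to -31.5 kcal/mol) the classes' saddle points lie at a median of 27%, in the middle third at 39%, in the third at the uphill end (-9.5 kcal/mol to +39.7 kcal/mol) at 51%; this step's class, at -19.3 kcal/mol, is of the middle third; for related steps textbooks know this direction, the more downhill the earlier the saddle point, as the Hammond postulate.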